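Two separate molecules stand at the reactant end of the path: the azide `Clc1ccccc1[N:4]=[N+:2]=[N-:1]` and the alkene `C[C:3]([N+](=O)[O-])=[CH2:8]`. In the azide, N4 carries the chlorinated benzene ring and is bonded to N2, and N2 is bonded to the terminal N1. N2 bears the formal positive charge and N1 the formal negative one. The chlorine stands on the ring carbon next to the one bonded to N4. In the alkene, C3 carries a methyl group and the nitro group, and C8 is the methylene end of the double bond. The drawn equation joins these two partners: `Clc1ccccc1[N:4]=[N+:2]=[N-:1].C[C:3]([N+](=O)[O-])=[CH2:8]>>C[C@:3]1([N+](=O)[O-])[N:1]=[N:2][N:4](c2ccccc2Cl)[CH2:8]1`.

As drawn, from left to right, this step is a 1,3-dipolar cycloaddition of an azide to an alkene.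

Two bonds form: N4-C8 joins the aryl-bearing nitrogen to the methylene end, and N1-C3 joins the terminal nitrogen to the carbon that bears the nitro group. The two new bonds start at opposite ends of the chain of three nitrogens and reach the two ends of the alkene double bond, so the molecules are joined at two places and a ring closes. In the drawing, C8-C3 drops to a single bond, and N4-N2 drops to a single bond. The product `C[C@@:3]1([N+](=O)[O-])[CH2:8][N:4](c2ccccc2Cl)[N:2]=[N:1]1` has a ring of five atoms, which runs N1, N2, N4, C8, C3 and back to N1. The benzene ring stays on N4, and the methyl and nitro groups stay on C3, which now has four different substituents. The drawings leave open how high the path climbs and where on it the transition state lies.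

Energies are given in electronic energy at B3LYP-D3(BJ)/def2-SVP in the gas phase, unless something else is named, and a barrier is counted from the complex of the two partners. By bond order is meant the Wiberg bond order in the IAO basis.

How far apart do N4 and C8, and N1 and C3, stand at the opening point of the stretch in which the bonds change? At 2% of the stretch of the path in which the bonds change the electronic energy at B3LYP-D3(BJ)/def2-SVP in the gas phase is 8.0 kcal/mol above the complex of the two partners, with N4-C8 at 2.45 Å (bond order 0.07), N1-C3 at 2.64 Å (0.04).

Where does the transition state lie? The transition state lies at 45% of the stretch of the path in which the bonds change. How high is it? The climb comes out as a barrier in electronic energy above the complex of the two partners at B3LYP-D3(BJ)/def2-SVP in the gas phase that comes to 17.6 kcal/mol. Right beside it stands a barrier in electronic energy above the complex of the two partners at ωB97M-V/def2-TZVP//B3LYP-D3(BJ)/def2-SVP in the gas phase that comes to 20.8 kcal/mol. How far have the bond changes come at that saddle point? Judged by how far the bond changes have come at the transition state, 36% on average (under 40% early, over 60% late), the transition state is early; the per cent of the stretch says where it lies on the way, which is another measure. The path runs in one stage.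

Beyond the transition state, N4-C8 and N1-C3 are again the bonds to look at. At 97% of the stretch of the path in which the bonds change the electronic energy at B3LYP-D3(BJ)/def2-SVP in the gas phase is 10.1 kcal/mol below the complex of the two partners, with N4-C8 at 1.53 Å (bond order 0.92), N1-C3 at 1.63 Å (0.87).

At 97% of that stretch the path is not yet at its end: the energy there lies 7.1 kcal/mol above the minimum at the product end of the path. The calculation gives a reaction energy of -17.2 kcal/mol in electronic energy between the minima at the two ends of the path at B3LYP-D3(BJ)/def2-SVP in the gas phase.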